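`C[CH2:3][CH2:6][NH:7]C=O`

Notes to self on the ethane loss from the propyl formamide. Bonds that are made and broken: C3-H6 forms, C6-H6 breaks, C3-C6 breaks. The whole thing written out is `C[CH2:3][CH2:6][NH:7]C=O>>O=C[NH+:7]=[CH-:6].C[CH3:3]`.

Reading the reactant `C[CH2:3][CH2:6][NH:7]C=O`: C6 is the methylene carbon attached to N7, it carries H6, and its other carbon neighbour is C3, the middle carbon of the propyl chain. H6 has to travel from C6 to C3 while C3 lets go of C6. C3, H6 and C6 are the three reacting atoms, so the transition state contains a ring of three atoms. What leaves is ethane, `C[CH3:3]`, made of C3, its methyl group and H6. What stays is `[CH-:6]=[NH+:7]C=O`, drawn with a formal negative charge on C6, a formal positive charge on N7 and a double bond between them. In the reactant C6-N7 is drawn as a single bond, and in the product drawing C6-N7 rises to a double bond.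

Questions for the walk along the path. Where do the three atoms stand at the start of the stretch in which the bonds change, and what is the energy there? Where does the transition state lie, and how high is it? What do C3-H6, C6-H6 and C3-C6 look like just past the top? Does the path have one stage or several?

Conventions, so I don't mix things up when I come back to this: bond orders are Wiberg bond orders in the IAO basis, and barriers are counted from the minimum at the reactant end of the path; unless something else is named they are given in electronic energy, in the gas phase, at B3LYP-D3(BJ)/def2-SVP.

Start at the reactant end and look at the triangle of C3, H6 and C6. According to the calculation, 1% into the stretch of the path in which the bonds change, the electronic energy at B3LYP-D3(BJ)/def2-SVP in the gas phase stands at 43.4 kcal/mol above the minimum at the reactant end of the path; C3-H6 is 2.31 Å long (bond order 0.00), C6-H6 is 1.08 Å long (0.94), C3-C6 is 2.14 Å long (0.84).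

Next thing to locate is the top. According to the calculation, the transition state lies at 39% of the stretch of the path in which the bonds change, and judged by how far the bond changes have come, the transition state is central. For the height, the calculation gives an 85.2 kcal/mol barrier in electronic energy above the minimum at the reactant end of the path at B3LYP-D3(BJ)/def2-SVP in the gas phase. On the same geometry the second method gives an 89.6 kcal/mol barrier in electronic energy above the minimum at the reactant end of the path at ωB97M-V/def2-TZVP//B3LYP-D3(BJ)/def2-SVP in the gas phase.

Each of the three bonds has its own halfway mark. For the hydrogen on the move, C3-H6 is half changed at 42% of the stretch of the path in which the bonds change and C6-H6 is half changed at 42% of that stretch. For the carbon skeleton, C3-C6 is half changed at 37% of that stretch.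

As for the shape of the profile, the path has a single stage.

Now step past the top and look at the same triangle again, with an eye on which carbon H6 sits beside and on the distance between C3 and C6. In the calculation, 49% into the stretch of the path in which the bonds change, the electronic energy at B3LYP-D3(BJ)/def2-SVP in the gas phase stands at 83.2 kcal/mol above the minimum at the reactant end of the path; C3-H6 is 1.18 Å long (bond order 0.62), C6-H6 is 1.42 Å long (0.32), C3-C6 is 2.42 Å long (0.28).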